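`COc1ccc(/[CH:7]=[CH:4]/[CH2:2][SiH3:3])cc1>>COc1ccc([C@H:7]([CH:4]=[CH2:2])[SiH3:3])cc1`

`FC(F)(F)c1ccc(/[CH:7]=[CH:4]/[CH2:2][SiH3:3])cc1>>FC(F)(F)c1ccc([C@@H:7]([CH:4]=[CH2:2])[SiH3:3])cc1`

Each of the two reactions drawn here, read from left to right, is a 1,3-silyl shift of an allylsilane.

The single change between the two structures lies on the benzene ring attached to C7: the 4-methoxyphenyl member carries a methoxy group on that ring, and the 4-(trifluoromethyl)phenyl member carries a trifluoromethyl group. In both members the changed group stands on the ring carbon opposite the one bonded to C7, so it sits on no reacting atom and on no neighbour of one; the ring as a whole is attached to C7, an atom that gains a bond. Each reactant is an allylsilane. Its silicon, Si3, is bonded to the methylene carbon C2, C2 is bonded to C4, and C4 is double-bonded to C7, which also holds the ring and one hydrogen. In both reactions the Si3-C7 bond forms and the Si3-C2 bond breaks. C2-C4 rises to a double bond, and C4-C7 drops to a single bond. Each product has C7 bonded to Si3, the ring, C4 and one hydrogen, which makes C7 a stereocentre, and C2 is the terminal methylene of a vinyl group.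

Gaps of 1.0 kcal/mol or less are left uncalled; either member's barrier starts from the reactant at its lowest located minimum; one set of geometries, from B3LYP-D3(BJ)/def2-SVP, serves both kinds of energy, and the harmonic frequencies come from there too; the numbers compared are barriers at B3LYP-D3(BJ)/def2-SVP in the gas phase; a zero-point-corrected energy holds the electronic energy and the zero-point energy of the harmonic vibrations.

In electronic energy, the 4-methoxyphenyl member has a barrier of 48.8 kcal/mol and the 4-(trifluoromethyl)phenyl member one of 47.5 kcal/mol; the 4-(trifluoromethyl)phenyl member's is the lower by 1.3 kcal/mol.

The 4-methoxyphenyl member's barrier stands at 47.7 kcal/mol and the 4-(trifluoromethyl)phenyl member's at 46.5 kcal/mol in the zero-point-corrected energy, a gap of 1.2 kcal/mol with the 4-(trifluoromethyl)phenyl member as the lower.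

Going from electronic energy to the zero-point-corrected energy, the barrier of the 4-methoxyphenyl member moves by -1.1 kcal/mol, that of the 4-(trifluoromethyl)phenyl member by -1.0 kcal/mol; taken as the 4-(trifluoromethyl)phenyl member's barrier less the 4-methoxyphenyl member's, the gap is -1.3 kcal/mol in electronic energy and -1.2 kcal/mol in the zero-point-corrected energy, a move of 0.1 kcal/mol.

For the 257 pairs counted in this class, which 198 reactions make up, a single barrier moves by a median of 1.0 kcal/mol, the gap of a pair by a median of 0.1 kcal/mol, signs left aside; eight of ten gaps stay within 0.2 kcal/mol; the order that is called in electronic energy, in 166 pairs, stands in the zero-point-corrected energy in 160, is turned round in none and is too close to call in 6; this pair is among those counted.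

Where a further pair of the class comes in, the gap in electronic energy stands for the gap in the zero-point-corrected energy, give or take 0.2 kcal/mol in eight cases of ten; the barriers themselves move at least twice as far: 1.0 kcal/mol in the median against 0.1 kcal/mol; none of these numbers says how accurate the harmonic treatment is.

This pair's gap moves by 0.1 kcal/mol, within the allowance of 0.2 kcal/mol; the order of the two holds, with the 4-(trifluoromethyl)phenyl member the lower in electronic energy as in the zero-point-corrected energy.

How often such an estimate holds was counted on some computed cases of the class; for further cases it may hold less often.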